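`c1ccc(-[c:11]2[n:6][cH:5][cH:10][n:9][n:7]2)cc1.CS[CH:1]=[CH2:8]>>CS[C@H:1]1[C@@H:10]2[CH:5]=[N:6][C@@:11](c3ccccc3)([N:7]=[N:9]2)[CH2:8]1`

`c1ccc(-[c:11]2[n:6][cH:5][cH:10][n:9][n:7]2)cc1.C[Se][CH:1]=[CH2:8]>>C[Se][C@@H:1]1[C@H:10]2[CH:5]=[N:6][C@:11](c3ccccc3)([N:7]=[N:9]2)[CH2:8]1`

One class holds both reactions shown: taken from left to right as drawn, either one is a Diels-Alder reaction of an azine with an alkene or allene.

In the methylthio member and the methylseleno member alike, the left-hand side holds two separate molecules, and one of them is the same triazine: a six-membered ring of C11, N6, C5, C10, N9 and N7, with a phenyl group on C11. The other molecule is an alkene, with C8 as its methylene end and C1 as the carbon that bears the varied group. The right-hand side of each reaction is one molecule. Two bonds form: C11-C8 and C10-C1. As drawn, no connection between two atoms is lost. C8-C1 drops to a single bond. In the former triazine ring, C11-N7, C11-N6, N9-C10 and C5-C10 each drop to a single bond, while N7-N9 and N6-C5 each rise to a double bond. C11 and C10 are the bridgeheads of a bicyclic skeleton, joined by three bridges of two atoms each: N7-N9, N6-C5 and C8-C1.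

The one group changed is the substituent on C1: a methylthio group in the methylthio member, a methylseleno group in the methylseleno member. On the left-hand side it sits directly on C1, an atom of the alkene double bond. On the right-hand side it sits on the same atom, now an end of the new bond C10-C1 and a member of the C8-C1 bridge. On each side, its sulfur or selenium atom is the one bonded to C1, and its methyl carbon is attached to that sulfur or selenium atom.

A reaction energy is, for both members, the difference between the separate, relaxed molecules of the two sides, left-hand side subtracted from right-hand side; only the kind of energy changes; level and medium stay B3LYP-D3(BJ)/def2-SVP and the gas phase; structures are not part of the comparison: reactants and products are those of B3LYP-D3(BJ)/def2-SVP, and so are the harmonic frequencies; reaction energies are ranked with their signs, the more negative being the lower, and not ranked at 1.0 kcal/mol or less apart; in the zero-point-corrected energy each molecule's electronic energy is raised by the zero-point energy of its harmonic vibrations.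

The methylthio member has a reaction energy of -8.1 kcal/mol in electronic energy, the methylseleno member one of -9.9 kcal/mol: a difference of 1.8 kcal/mol, and the methylseleno member lies lower.

In the zero-point-corrected energy, -4.5 kcal/mol is computed as the reaction energy of the methylthio member, -6.3 kcal/mol as that of the methylseleno member; the methylseleno member's reaction energy is the lower of the two, by 1.8 kcal/mol.

Subtracting the methylthio member's reaction energy from the methylseleno member's gives the energy of a formal exchange: the methylseleno member's reaction forwards, the methylthio member's backwards.

On going from electronic energy to the zero-point-corrected energy the reaction energy of the methylthio member shifts by +3.6 kcal/mol, the one of the methylseleno member by +3.6 kcal/mol: the difference stays at -1.8 kcal/mol, the same to the tenth.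

In this class, where 319 pairs of 277 reactions are counted, a reaction energy shifts by 4.3 kcal/mol in the median, a difference by 0.3 kcal/mol (sizes only); eight in ten differences change by 0.6 kcal/mol at most; ranking is possible in electronic energy for 233 pairs: in the zero-point-corrected energy the ranking comes out the same in 214, opposite in none, too close to call in 19; this pair is one of the pairs counted for the class.

For a pair of the class that was not counted, carry the difference in electronic energy over unchanged; eight times out of ten the difference in the zero-point-corrected energy lies within 0.6 kcal/mol of that; the ranking is kept in 214 of 233 ranked pairs; for a single reaction energy the median shift is 4.3 kcal/mol: at least twice a difference's 0.3 kcal/mol; what is measured is the change of the kind of energy, not the error of the harmonic treatment.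

The rule holds exactly here: the difference is the same to the tenth at both settings; in electronic energy as in the zero-point-corrected energy, the lower reaction energy belongs to the methylseleno member.

How often such an estimate holds was counted on some computed cases of the class; for further cases it may hold less often.

With the geometries unchanged, a better level, ωB97M-V/def2-TZVP, gives electronic reaction energies of -13.2 kcal/mol for the methylthio member and -15.1 kcal/mol for the methylseleno member.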